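In `COc1cc[c:8]([CH-:9][O:7][CH2:2][CH:4]=[CH2:3])cc1>>COc1cc[c:8]([C@H:9]([CH2:3][CH:4]=[CH2:2])[O-:7])cc1` there is one bond to make and one to break: C3-C9 forms and C2-O7 breaks. Read the left side along the chain. C9 is the carbon with the formal negative charge, and it carries one hydrogen, the benzene ring at C8, and O7. The ring has a methoxy group opposite C8, and that group takes no part in the bond changes as drawn. O7 links C9 to an allyl group: C2 is its methylene end, C4 its middle carbon and C3 its terminal alkene carbon. The new bond joins C9 to C3, the other end of the allyl group, and leaves C2, the carbon that O7 lets go. The double bond has to move along with this: C3-C4 drops to a single bond, and C4-C2 rises to a double bond. So the allyl group comes out with its ends swapped. C3, an alkene end on the left, is a saturated methylene on the right, attached to C9, while C2, bonded to oxygen on the left, is the terminal alkene carbon on the right. O7 stays on C9 on both sides, and the formal negative charge ends up on O7, as an alkoxide. C9 now carries four different groups, and the product is drawn with one defined configuration there. All these changes belong to the same step, with one saddle point to pass. How high is it?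

Each number in a solvent rests on single points at the gas-phase geometries, in electronic energy at B3LYP-D3(BJ)/def2-SVP, and is set against the gas phase; the barrier is counted from the minimum at the reactant end of the path; up to 0.5 kcal/mol counts as about the same. The calculation gives this rearrangement a barrier of 2.3 kcal/mol in the gas phase. As drawn, the starting carbanion is `[CH2:3]=[CH:4][CH2:2][O:7][CH-:9][c:8]1ccc(OC)cc1` and the alkoxide product is `[CH2:2]=[CH:4][CH2:3][C@H:9]([O-:7])[c:8]1ccc(OC)cc1`. In the conductor-like model acetonitrile raises the barrier by 1.9 kcal/mol and toluene raises it by 1.0 kcal/mol. C8 remains part of the benzene ring on both sides. In SMD acetonitrile raises the barrier by 2.5 kcal/mol and toluene raises it by 0.8 kcal/mol. Between the conductor-like model and SMD the barrier differs most for acetonitrile: by 0.6 kcal/mol, SMD's being the higher. Charges are IAO charges. The labelled atoms are the allyl carbons C2, C4 and C3, the oxygen O7, the anionic carbon C9 and the ring carbon C8, and at them C3-C9 forms, C2-O7 breaks, C3-C4 drops to a single bond and C4-C2 rises to a double bond. Signs aside, the labelled atoms bear about as much charge at the transition state as at the reactant end of the path. Take 100 steps computed alike whose labelled atoms bear about as much charge, signs aside, at the transition state: acetonitrile in the conductor-like model lowers the barrier in 54 of them, leaves it about the same in 33 and raises it in 13; this step is among the 13 with the higher barrier; in SMD acetonitrile raises this step's barrier.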